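How does this step run, where does its transition state lie, and how high is its barrier: `[CH3:1][OH:8].COc1cccc(C[CH:3]=[O:4])c1>>[CH2:1]=[O:8].COc1cccc(C[CH2:3][OH:4])c1`?

In `[CH3:1][OH:8]` the carbon C1 carries the hydroxyl group made up of O8 and H8, and H1 is one of its hydrogens. In `COc1cccc(C[CH:3]=[O:4])c1` the carbon C3 is the carbonyl carbon, double-bonded to O4 and joined to a methylene group. That methylene group leads to a benzene ring with a methoxy group. As drawn, H1 goes from C1 to C3 and H8 goes from O8 to O4. The products are `[CH2:1]=[O:8]` and `COc1cccc(C[CH2:3][OH:4])c1`. H1-C3 and H8-O4 form, while H1-C1 and O8-H8 break. C1-O8 rises to a double bond and C3-O4 drops to a single bond.

The step drawn here, read from left to right, is an uncatalysed transfer of two hydrogens from an alcohol to a carbonyl group.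

From the structures one would expect the step to run uphill, since formaldehyde should be the poorer carbonyl compound. An uphill step should have a late transition state, with H1-C3 and H8-O4 already well developed. The forecaster reasoned that neither partner would be activated without a metal or an acid, and it thought the uphill direction would add to the barrier. The forecaster expected H8-O4 to change before O8-H8, since the new bond should begin as H8 draws toward O4. The forecaster expected one stage, since the motions of H8 and H1 should be coupled in one cyclic array.

Now the path. What follows is electronic energy at B3LYP-D3(BJ)/def2-SVP in the gas phase wherever nothing else is named, with each barrier counted from the complex of the two partners. Bond orders are Wiberg bond orders in the IAO basis.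

Look at H1 between C1 and C3, and at H8 between O8 and O4. 27% into the stretch of the path in which the bonds change, the electronic energy at B3LYP-D3(BJ)/def2-SVP in the gas phase stands at 21.8 kcal/mol above the complex of the two partners; H1-C3 is 1.64 Å long (bond order 0.14), H8-O4 is 1.45 Å long (0.18), H1-C1 is 1.13 Å long (0.81), O8-H8 is 0.99 Å long (0.70).

Where does the transition state lie? The transition state comes at 46% of the stretch of the path in which the bonds change. The blind forecast that the transition state would be late does not hold: judged by how far the bond changes have come at the transition state, 51% on average (under 40% early, over 60% late), the transition state is central; the per cent of the stretch says where it lies on the way, which is another measure.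

Do the bonds change together or one after the other? At the transition state, H1-C3, H8-O4, H1-C1 and O8-H8 are about equally far along. Now the sequence at H8. The blind forecast that H8-O4 would change before O8-H8 along the path stays open: the calculation does not settle it. The forecast that the path would run in one stage holds: the path runs in one stage.

How high is the barrier? The calculation arrives at a barrier of 37.4 kcal/mol in electronic energy above the complex of the two partners at ωB97M-V/def2-TZVP//B3LYP-D3(BJ)/def2-SVP in the gas phase. Beside that stands a barrier of 33.5 kcal/mol in electronic energy above the complex of the two partners at B3LYP-D3(BJ)/def2-SVP in the gas phase. The blind forecast of 40.0 kcal/mol for the barrier in electronic energy above the complex of the two partners at B3LYP-D3(BJ)/def2-SVP in the gas phase was 6.5 kcal/mol too high.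

Across the saddle point, look at C3 and O4 as the new partners of H1 and H8. 48% into the stretch of the path in which the bonds change, the electronic energy at B3LYP-D3(BJ)/def2-SVP in the gas phase stands at 33.3 kcal/mol above the complex of the two partners; H1-C3 is 1.31 Å long (bond order 0.51), H8-O4 is 1.14 Å long (0.50), H1-C1 is 1.37 Å long (0.42), O8-H8 is 1.25 Å long (0.37). The point at 48% of that stretch is not the path's end: its energy stands 24.1 kcal/mol above the minimum at the product end of the path. The calculation gives a reaction energy in electronic energy between the minima at the two ends of the path at B3LYP-D3(BJ)/def2-SVP in the gas phase that comes to 9.2 kcal/mol.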